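What does this step do to the atoms of its two molecules, and what sits at the atoms that react?

Start with the groups on the reacting atoms, as the two sides are drawn: `[CH:4]#[N+:3][S-:1].C[C:7](C)=[CH:6]c1cccc(Cl)c1>>C[C:7]1(C)[CH:4]=[N:3][S:1][C@H:6]1c1cccc(Cl)c1`. As drawn, from left to right, this step is a 1,3-dipolar cycloaddition of a nitrile sulfide to an alkene.

The nitrile sulfide is a chain of three heavy atoms. C4 carries one hydrogen and a triple bond to N3, N3 carries a formal positive charge, and S1, bonded to N3, carries a formal negative charge. The two ends of that chain, C4 and S1, are the atoms that take on new partners. In the alkene, a double bond joins C7 and C6. C7 carries two methyl groups, and C6 carries one hydrogen and a meta-chlorophenyl group.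

The product side holds a single neutral molecule, built around a five-membered ring, with no formal charges. The new C4-C7 bond joins the carbon with one hydrogen to the carbon with two methyl groups, and the new S1-C6 bond joins sulfur to the carbon with the aryl group. C4-N3, a triple bond on the left, stands as a double bond on the right, and C7-C6 drops to a single bond. No atom loses a partner. C6 is drawn as a stereocentre, with one configuration shown.

One set of geometries, optimised at B3LYP-D3(BJ)/def2-SVP, serves both levels; a reaction energy is the difference between the separate, relaxed molecules of the two sides; all energies are electronic energies in the gas phase. This step's reaction energy reads -43.2 kcal/mol at B3LYP-D3(BJ)/def2-SVP and -40.2 kcal/mol at B3LYP-D3(BJ)/def2-TZVP: the reaction energy shifts by +3.0 kcal/mol. For this class (792 counted steps), the same change of level shifts the reaction energy by +3.6 kcal/mol in the median, by +2.7 kcal/mol to +4.7 kcal/mol in eight of ten; among those counted, this step lies inside that span. As to a further step of the class, add 3.6 kcal/mol to its reaction energy at B3LYP-D3(BJ)/def2-SVP to estimate the one at B3LYP-D3(BJ)/def2-TZVP, usually to within 1.1 kcal/mol (how far the span above reaches from its median); it is the shift's spread that the margin measures: how near either level comes to the true value is another matter. Worked on this step, -43.2 kcal/mol plus 3.6 kcal/mol makes -39.6 kcal/mol; at B3LYP-D3(BJ)/def2-TZVP the calculation gives -40.2 kcal/mol, 0.6 kcal/mol away, inside the margin.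

How often such an estimate holds was counted on some computed cases of the class; for further cases it may hold less often.

B3LYP-D3(BJ)/def2-TZVP puts this step's reaction energy too high: on the same geometries ωB97M-V/def2-TZVP gives -51.2 kcal/mol.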